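The forecaster thought at once of a four-centre exchange. It reasoned that a vinyl carbon would trade nitrogen for oxygen while the hydrazine nitrogen would trade that carbon for the formyl carbon. The forecaster argued that an exchange around so small a ring should suffer from poor orbital alignment, so the barrier should stand well above those of six-centre rearrangements. The forecaster held that the lone pair on the nitrogen and the electrophilic formyl carbon would soften this somewhat. The forecaster judged that the product should be neither strongly stabilised nor strongly destabilised against the reactants. It reasoned that a step so close to thermoneutral should have a central transition state, and that the forming carbon-oxygen bond and the breaking carbon-nitrogen bond would be stretched to about the same length there.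

What can be read off the structures themselves? The reactants are `O[CH:3]=[O:6]` and `C=[CH:5][NH:8]N`, and the product is the single molecule `C=[CH:5][O:6][C@@H:3](O)[NH:8]N`. Between reactants and product N8-C3 forms, C5-O6 forms and N8-C5 breaks. C3-O6, drawn double in the acid, drops to a single bond. The four atoms C3, O6, C5 and N8 make up the ring of the transition state.

What has to be known next is where the atoms stand at the saddle point. The calculation gives N8-C3 at 1.52 Å and C5-O6 at 1.76 Å and N8-C5 at 1.77 Å at the transition state. A length alone does not tell what share of its change a bond has made, and a second kind of number is needed for that; the charges are IAO charges and the bond orders are of Wiberg's kind, in the IAO basis, at B3LYP-D3(BJ)/def2-SVP on the data set's geometries. For the bond from nitrogen to the formyl carbon the calculation gives a bond order of 0.85 for N8-C3 at the transition state, and N8-C3 stands at 84% of its change in bond order. What of the two bonds at the vinyl carbon? The calculation finds a bond order of 0.54 for C5-O6 and a bond order of 0.59 for N8-C5. In shares of change, C5-O6 stands at 53% of its change in bond order, and N8-C5 stands at 48% of its change in bond order. On the comparison of these: C5-O6 and N8-C5 are about equally far along at the transition state. Against the nitrogen bond to C3: at the transition state, N8-C3 is further along than C5-O6. For the old carbonyl bond the calculation gives a bond order of 1.11 for C3-O6 at the transition state. Over the whole ring, the three forming and breaking bonds have made 62% of their change in bond order on average, and the calculation gives a synchronicity of 0.82 at the transition state.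

How is the charge spread over the ring? The calculation puts a charge of 0.37 e on C3 at the transition state and a charge of -0.53 e on O6. The other two ring atoms carry a charge of 0.09 e on C5 and a charge of -0.12 e on N8.

Now the heights, and before them the question of what kind of height is meant. Here energies are given in electronic energy at B3LYP-D3/TZVP in the gas phase, unless something else is named, and a barrier is counted from the separate reactants, each as the data set optimised it on its own. The energies are the RGD1 data set's own, at B3LYP-D3/TZVP; the set assigned the saddle point to this reaction with a trained classifier and reports no path followed from it at a DFT level; bond orders and charges are ours, at B3LYP-D3(BJ)/def2-SVP on the data set's geometries. How high is the saddle point? The calculation gives a 55.9 kcal/mol barrier in electronic energy at B3LYP-D3/TZVP in the gas phase (above the separate reactants, each as the data set optimised it on its own). How do the two sides compare? The calculation gives a reaction energy of 1.8 kcal/mol in electronic energy at B3LYP-D3/TZVP in the gas phase (between the molecules of the two sides, each as the data set optimised it on its own). For the way back it gives a 54.1 kcal/mol reverse barrier in electronic energy at B3LYP-D3/TZVP in the gas phase (above the product as the data set optimised it on its own).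

That leaves the verdicts, item by item. On the height: the blind forecast of 48.0 kcal/mol for the barrier in electronic energy at B3LYP-D3/TZVP in the gas phase (above the separate reactants, each as the data set optimised it on its own) came out 7.9 kcal/mol too low. On the forming bond at the vinyl carbon: the blind forecast of 1.95 Å for C5-O6 at the transition state came out 0.19 Å too long. On the breaking bond at the same carbon: the forecast of 2.00 Å for N8-C5 came out 0.23 Å too long. On the position of the saddle point: the blind forecast that the transition state would be central does not hold: the saddle point is late.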